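Start with what the drawing shows: `C[C:5]([CH:2]=[CH2:4])=[CH2:9].c1cncc(C[CH:3]=[O:1])c1>>C[C:5]1=[CH:2][CH2:4][C@@H:3](Cc2cccnc2)[O:1][CH2:9]1`. The diene `[CH2:4]=[CH:2][C:5](=[CH2:9])C` carries a methyl group on C5, an inner carbon of the chain, bonded to C2 and to the methylene end C9. The aldehyde `[O:1]=[CH:3]Cc1cccnc1` brings C3 and O1, with a pyridylmethyl arm on C3. Two bonds form, C4-C3 and C9-O1. The product `C[C:5]1=[CH:2][CH2:4][C@@H:3](Cc2cccnc2)[O:1][CH2:9]1` has a six-membered ring that holds one oxygen. The other member differs in one group: the diene `[CH2:4]=[CH:2][C:5](=[CH2:9])C(F)(F)F` has a trifluoromethyl group on C5 in place of the methyl group. C5 forms no new bond itself, and it stands next to C9, an atom that does.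

What would one have said from these structures alone? The forecaster reasoned that the diene would mainly donate into the empty orbital of the carbon-oxygen double bond. A methyl group on C5 should push electron density into the diene and lower the barrier. A trifluoromethyl group should pull electron density out and weaken that donation. Some back donation from the oxygen lone pairs was thought to trim that penalty, but the forecaster judged that the loss of donor strength would dominate. The forecaster expected the methyl member to have the lower barrier, and it guessed a figure for the gap.

Unless something else is named, barriers are counted from the separated molecules and given in electronic energy, in the gas phase, at ωB97M-V/def2-TZVP//B3LYP-D3(BJ)/def2-SVP. The blind forecast that the methyl member would have the lower barrier does not hold: the barrier in electronic energy above the separated molecules at ωB97M-V/def2-TZVP//B3LYP-D3(BJ)/def2-SVP in the gas phase for the trifluoromethyl member, 21.8 kcal/mol, is lower than that for the methyl member, 24.0 kcal/mol. On the size of the gap, the blind forecast of 2.0 kcal/mol for the gap by which the methyl member would lie below the other, both barriers taken in electronic energy above the separated molecules at ωB97M-V/def2-TZVP//B3LYP-D3(BJ)/def2-SVP in the gas phase, came out 4.2 kcal/mol too large. Between the two members, the barrier in electronic energy above the separated molecules at ωB97M-V/def2-TZVP//B3LYP-D3(BJ)/def2-SVP in the gas phase of the trifluoromethyl member lies 2.2 kcal/mol below that of the methyl member.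

A barrier says nothing about where the atoms stand. What has to be known next is the geometry of each transition state. The varied group stands beside C9. The bond to ask about next is C9-O1. C9-O1 at the transition state of the methyl member, 2.09 Å, is longer than that bond at the transition state of the trifluoromethyl member, 1.96 Å. What of the bond at the opposite end of the diene, the one from C4 to C3? C4-C3 at the transition state of the methyl member, 2.00 Å, is shorter than that bond at the transition state of the trifluoromethyl member, 2.07 Å.

Lengths alone leave open how much bond has been made. Bond orders are Wiberg bond orders in the IAO basis, at B3LYP-D3(BJ)/def2-SVP. How far have the two forming bonds come? The mean share of their change in bond order that the two forming bonds have made at the transition state of the methyl member, 42%, and that at the transition state of the trifluoromethyl member, 43%, are about the same. At the transition state of the methyl member, C4-C3 is further along than C9-O1. And how evenly do the bonds change in each member? The synchronicity at the transition state of the methyl member, 0.81, is smaller than that at the transition state of the trifluoromethyl member, 0.95. Where on the path does the saddle point stand? The transition state is central in both members. Where does the step end? The reaction energy in electronic energy between the separate, relaxed molecules of the two sides at ωB97M-V/def2-TZVP//B3LYP-D3(BJ)/def2-SVP in the gas phase for the methyl member, -29.7 kcal/mol, is higher than that for the trifluoromethyl member, -31.3 kcal/mol. What does the level used for the geometries give for the two barriers? The barrier in electronic energy above the separated molecules at B3LYP-D3(BJ)/def2-SVP in the gas phase for the trifluoromethyl member, 15.2 kcal/mol, is lower than that for the methyl member, 17.2 kcal/mol.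

Does the C4-C3 distance at the transition state go along with the barrier here?

In this pair the lower barrier in electronic energy above the separated molecules at ωB97M-V/def2-TZVP//B3LYP-D3(BJ)/def2-SVP in the gas phase goes with the longer C4-C3 distance at the transition state.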